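Take nothing on trust and start from the drawing: `C[C:7](C#N)=[N+:8]=[N-:6].CC/[CH:5]=[N:3]/C>>CC[C@H:5]1[C@:7](C)(C#N)[N:8]=[N:6][N:3]1C`. On the left stands `C[C:7](C#N)=[N+:8]=[N-:6]`. C7 carries a methyl group and a cyano group, and a double bond joins it to N8, which bears a positive formal charge. N8 is joined in turn to N6, the terminal nitrogen, which bears a negative formal charge. The other reactant is `CC/[CH:5]=[N:3]/C`. C5 carries an ethyl group and one hydrogen, and a double bond joins it to N3, which carries a methyl group. On the right stands `CC[C@H:5]1[C@:7](C)(C#N)[N:8]=[N:6][N:3]1C`, a ring of five atoms: C5, C7, N8, N6 and N3. Neither formal charge remains there. The cyano group and the methyl group still sit on C7, the ethyl group on C5, and the other methyl group on N3.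

Two bonds form, C7-C5 and N6-N3. C7-N8 drops to a single bond, and so does C5-N3. N8-N6 is drawn double on both sides.

The step drawn here, read from left to right, is a 1,3-dipolar cycloaddition of a diazo compound to an imine.

Every number from here on needs its terms stated. Here, the level is B3LYP-D3(BJ)/def2-SVP in the gas phase, the energies are given in electronic energy and a barrier is counted from the complex of the two partners, unless something else is named. Likewise, the bond orders are of Wiberg's kind, in the IAO basis and the charges are IAO charges.

Look at C7 and C5, and at N6 and N3: how far apart do they stand near the start of the stretch? The point at 3% of the stretch of the path in which the bonds change has an electronic energy at B3LYP-D3(BJ)/def2-SVP in the gas phase of 13.6 kcal/mol above the complex of the two partners, with 2.58 Å for C7-C5 (bond order 0.07), 2.47 Å for N6-N3 (0.05).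

Where does the transition state lie, early or late? Early or late is judged here by the bond orders: on average the two forming bonds have come 38% of their way at the transition state (early under 40%, late over 60%), which makes it early; the place on the way, in per cent of the stretch, is a second measure. And that second measure, what does it say? 42% of the stretch of the path in which the bonds change lies before the transition state. What stands at C7 and C5, and at N6 and N3, at that place? The point at 42% of the stretch of the path in which the bonds change has an electronic energy at B3LYP-D3(BJ)/def2-SVP in the gas phase of 25.8 kcal/mol above the complex of the two partners, with 2.13 Å for C7-C5 (bond order 0.42), 2.07 Å for N6-N3 (0.38).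

How high is the barrier, then? The climb comes out as a barrier that comes to 25.8 kcal/mol above the complex of the two partners, in electronic energy at B3LYP-D3(BJ)/def2-SVP in the gas phase. Beside it stands a barrier that comes to 26.4 kcal/mol above the complex of the two partners, in electronic energy at ωB97M-V/def2-TZVP//B3LYP-D3(BJ)/def2-SVP in the gas phase.

Along the path the bonds change in one stage.

The next atoms to check are the same four: C7, C5, N6 and N3. What distances separate them toward the close of the stretch? The point at 98% of the stretch of the path in which the bonds change has an electronic energy at B3LYP-D3(BJ)/def2-SVP in the gas phase of 5.6 kcal/mol below the complex of the two partners, with 1.58 Å for C7-C5 (bond order 0.94), 1.43 Å for N6-N3 (1.05).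

From the point at 98% of that stretch the energy has 9.1 kcal/mol yet to fall to the minimum at the product end of the path. For the step, the calculation has a reaction energy that comes to -14.7 kcal/mol between the minima at the two ends of the path, in electronic energy at B3LYP-D3(BJ)/def2-SVP in the gas phase.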